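`C/[C:4](C1OCCO1)=[S+:7]\[O-:6].O=C[CH:8]=[CH2:3]>>C[C@:4]1(C2OCCO2)[S:7][O:6][C@H:8](C=O)[CH2:3]1`

`C/[C:4](C1OCCO1)=[S+:7]\[O-:6].FC(F)(F)[CH:8]=[CH2:3]>>C[C@:4]1(C2OCCO2)[S:7][O:6][C@H:8](C(F)(F)F)[CH2:3]1`

The pair shown is made of two reactions of a single class: from left to right as drawn, a 1,3-dipolar cycloaddition of a sulfine (a thiocarbonyl oxide) to an alkene each time.

Same in the formyl member and the trifluoromethyl member: the left-hand side holds the sulfine, whose C4 carries a methyl group and a five-membered ring with two oxygens. C4 is double-bonded to S7, S7 is drawn with a plus charge, and O6, bonded to S7, is drawn with a minus charge. Beside the sulfine stands an alkene, each time with a methylene end, C3, double-bonded to C8.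

The right-hand side of each reaction is one molecule, with no formal charges on S7 or O6. Its new five-membered ring runs C4, S7, O6, C8, C3 and back to C4.

Reading across both reactions, two bonds form that the left-hand side lacks: C4-C3 and O6-C8. C4-S7 drops to a single bond. C3-C8 also drops to a single bond.

The one group that changes stands on C8: a formyl group in the formyl member, a trifluoromethyl group in the trifluoromethyl member. On the left-hand side, C8 is an alkene carbon, the partner of the methylene end. On the right-hand side, C8 is a ring carbon bonded to O6 and C3. On both sides, then, the group sits directly on an atom whose bonds change.

The four numbers rest on the structures optimised in the gas phase; the four reaction energies are electronic energies, computed at B3LYP-D3(BJ)/def2-SVP; a difference of 1.0 kcal/mol or less is too close to call; above that, the lower reaction energy is the more negative or less positive one; for both members the reaction energy is taken between the separate, relaxed molecules of the two sides, right-hand side less left-hand side.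

The reaction energies in the gas phase are -42.2 kcal/mol (the formyl member) and -46.0 kcal/mol (the trifluoromethyl member); the two differ by 3.8 kcal/mol, with the trifluoromethyl member the lower.

The formyl member's reaction energy in a conductor-like polarizable continuum model of acetonitrile amounts to -37.5 kcal/mol, the trifluoromethyl member's to -42.2 kcal/mol: the trifluoromethyl member is lower in reaction energy by 4.7 kcal/mol.

Run the trifluoromethyl member's reaction forwards and the formyl member's backwards, on paper: the energy of that exchange is the trifluoromethyl member's reaction energy less the formyl member's.

The step from the gas phase to the conductor-like model of acetonitrile changes the reaction energy of the formyl member by +4.7 kcal/mol and that of the trifluoromethyl member by +3.8 kcal/mol; the difference was -3.8 kcal/mol and becomes -4.7 kcal/mol: a change of 0.9 kcal/mol.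

From 376 reactions of this class 480 pairs were formed and counted: a pair's difference changes by a median of 0.6 kcal/mol, against 3.4 kcal/mol for a reaction energy alone, both as sizes; in eight pairs out of ten the change is 1.1 kcal/mol or less; for the 374 pairs that can be ranked in the gas phase, the ranking in the conductor-like model of acetonitrile is the same in 338, reversed in none and too close to call in 36; this pair was itself counted.

For one more pair from the class, no correction is applied: the difference in the gas phase is taken over in the conductor-like model of acetonitrile, and eight times out of ten that misses by 1.1 kcal/mol or less; the lower member stays the lower in 338 of 374 pairs that can be ranked; single reaction energies are shifted at least twice as much, 3.4 kcal/mol against 0.6 kcal/mol in the median; the counts compare one setting with the other and give no verdict on the continuum model.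

This pair: a change of 0.9 kcal/mol in the difference, within the 1.1 kcal/mol that covers eight pairs in ten; the ranking is the same both times: the trifluoromethyl member lies lower in the gas phase and in the conductor-like model of acetonitrile.

How often such an estimate holds was counted on some computed cases of the class; for further cases it may hold less often.

Oxidised sulfur needs a larger basis than def2-SVP. With the geometries unchanged, a better level, ωB97M-V/def2-TZVP, gives gas-phase reaction energies of -35.0 kcal/mol for the formyl member and -37.7 kcal/mol for the trifluoromethyl member.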